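Note to self, this one is worth redoing by hand: `CC[C@@:6]1(c2c(F)c(F)c(F)c(F)c2F)[CH2:7][C:3](=O)[O:4]1>>CC[C:6](c1c(F)c(F)c(F)c(F)c1F)=[O:4].O=[C:3]=[CH2:7]`. Start with what sits where. C6 carries an ethyl group and a pentafluorophenyl group, and it is also bonded to the ring oxygen O4 and to the methylene carbon C7. C7 has two hydrogens and links C6 to C3. C3 is the ester carbonyl carbon, with its own carbonyl oxygen outside the ring and O4 as its second oxygen. The ring of the reactant is four-membered.

Going from left to right, C7-C6 breaks and O4-C3 breaks. C7-C3 rises to a double bond, and C6-O4 rises to a double bond. The right side holds two molecules: `CC[C:6](=[O:4])c1c(F)c(F)c(F)c(F)c1F`, the ketone with O4 on C6, and `[CH2:7]=[C:3]=O`, made of C3 and C7 with the old carbonyl oxygen.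

The step drawn here, read from left to right, is a [2+2] cycloreversion of a beta-lactone to a ketene and a carbonyl compound.

What should happen, going by the structures alone? The forecaster reasoned that stretching C7-C6 would put positive character on C6. The forecaster thought the ethyl group and the aryl ring could delocalize that charge despite the fluorines on the ring. C7 should take the matching negative character as an enolate-like fragment beside the ester carbonyl. Stretching O4-C3 instead would make an acylium-like carbon and a bare alkoxide, and the forecaster judged that a far worse charge separation. So C7-C6 was expected to change before O4-C3. O4-C3 should stay nearly intact for a while, and it would give way only as the transition state was passed. The barrier was expected to reflect a strong carbon-carbon bond that would have to break with weak zwitterionic help from the fluorinated ring. The forecaster expected a central transition state because the reaction would be endothermic and C7-C6 largely broken there. The whole path should run as one continuous stage through a single transition state, with no intermediate.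

Now the calculation, and first the conventions for everything below. For these notes, unless something else is named, an energy here is an electronic energy at B3LYP-D3(BJ)/def2-SVP in the gas phase, and a barrier is counted from the minimum at the reactant end of the path. Also, bond orders are Wiberg bond orders in the IAO basis.

The things to watch are the two ring bonds that have to break. Near the start of the stretch the picture is this pair of bonds at their first recorded values: at 1% of the stretch of the path in which the bonds change the electronic energy at B3LYP-D3(BJ)/def2-SVP in the gas phase is 16.4 kcal/mol above the minimum at the reactant end of the path, with C7-C6 at 1.61 Å (bond order 0.94), O4-C3 at 1.39 Å (0.97).

Where does the saddle point sit on this stretch? The transition state comes at 59% of the stretch of the path in which the bonds change. How high is it? The climb comes out as a barrier of 50.5 kcal/mol in electronic energy above the minimum at the reactant end of the path at B3LYP-D3(BJ)/def2-SVP in the gas phase. The same saddle point carries a barrier of 56.4 kcal/mol in electronic energy above the minimum at the reactant end of the path at ωB97M-V/def2-TZVP//B3LYP-D3(BJ)/def2-SVP in the gas phase.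

The blind forecast of 48.0 kcal/mol for the barrier in electronic energy above the minimum at the reactant end of the path at B3LYP-D3(BJ)/def2-SVP in the gas phase came out 2.5 kcal/mol too low. On the location of the saddle point, the blind forecast that the transition state would be central holds: judged by how far the bond changes have come, the transition state is central. The forecast that the path would run in one stage holds: the path has a single stage.

Next come the two breaking bonds, each taken on its own. C7-C6 reaches half of its change at 48% of the stretch of the path in which the bonds change. O4-C3 reaches half of its change at 61% of that stretch. As for the sequence, the blind forecast that C7-C6 would change before O4-C3 along the path has the numbers leaning its way: they put C7-C6 ahead, though not by enough on every measure for a firm call.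

The last thing to look at is what remains of those two ring bonds on the far side of the saddle point, where the two fragments are in sight: at 97% of the stretch of the path in which the bonds change the electronic energy at B3LYP-D3(BJ)/def2-SVP in the gas phase is 36.8 kcal/mol above the minimum at the reactant end of the path, with C7-C6 at 2.68 Å (bond order 0.03), O4-C3 at 2.19 Å (0.09).

At 97% of that stretch the path is not yet at its end: the energy there lies 13.7 kcal/mol above the minimum at the product end of the path. The step has a reaction energy of 23.1 kcal/mol in electronic energy between the minima at the two ends of the path at B3LYP-D3(BJ)/def2-SVP in the gas phase.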